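Reading `CO[c:7]1o[cH:5][cH:4][cH:6]1.C/[N:8]=[CH:2]/c1cccnc1>>CO[C@@:7]12O[C@@H:5]([CH:4]=[CH:6]1)[C@@H:2](c1cccnc1)[N:8]2C`, the bonds to make are C5-C2 and C7-N8. Every pair of atoms bonded on the left stays bonded on the right, so nothing has to be cut outright; the rest of the change is in bond type. C2-N8 drops to a single bond. In the five-membered ring of `CO[c:7]1[cH:6][cH:4][cH:5]o1`, C5-C4 and C6-C7 each drop to a single bond, while C4-C6 rises to a double bond.

Keep the labels straight. C7 carries the methoxy group and is bonded to the ring oxygen; C5 is the other ring carbon on that oxygen. In `C/[N:8]=[CH:2]/c1cccnc1`, C2 carries the pyridine ring and N8 carries the methyl group. In `CO[C@:7]12[CH:6]=[CH:4][C@H:5](O1)[C@@H:2](c1cccnc1)[N:8]2C`, C5 and C7 are joined by three bridges: the ring oxygen, C4-C6 and C2-N8. C7 ends with four different neighbours: the methoxy oxygen, the ring oxygen, C6 and N8. C2 ends with the pyridine ring, N8, C5 and its hydrogen.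

The step drawn here, read from left to right, is a hetero-Diels-Alder reaction of a diene with a heterodienophile.

At the transition state the reacting atoms C2, C5, C4, C6, C7 and N8 form a ring of six atoms, and the shape is endo. The saddle point and the minima on both sides were optimised at B3LYP-D3(BJ)/def2-SVP, and every other level here is a single point on those geometries.

Open questions for this step. How high is the barrier? Does the reaction energy come out negative or positive? How far do these two numbers differ from one level to the next, and does the sign of the reaction energy stay the same?

The level is B3LYP-D3(BJ)/def2-SVP in the gas phase, the energies are given in electronic energy and a barrier is counted from the separated molecules, unless something else is named.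

The step has a 23.7 kcal/mol barrier at B3LYP-D3(BJ)/def2-SVP in the gas phase, in electronic energy, above the separated molecules. For the product side, the calculation finds a reaction energy of -1.1 kcal/mol at B3LYP-D3(BJ)/def2-SVP in the gas phase, in electronic energy, between the separate, relaxed molecules of the two sides.

Now the other levels, starting with the one that differs from the home level in basis set alone. Here the step has a 28.4 kcal/mol barrier at B3LYP-D3(BJ)/def2-TZVP//B3LYP-D3(BJ)/def2-SVP in the gas phase, in electronic energy, above the separated molecules. Beside it stands a reaction energy of 5.1 kcal/mol at B3LYP-D3(BJ)/def2-TZVP//B3LYP-D3(BJ)/def2-SVP in the gas phase, in electronic energy, between the separate, relaxed molecules of the two sides. With B3LYP-D3(BJ)/def2-SVP as the reference, B3LYP-D3(BJ)/def2-TZVP//B3LYP-D3(BJ)/def2-SVP gives a barrier, counted from the separated molecules, that is 4.7 kcal/mol higher, in electronic energy in the gas phase.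

The next level changes both functional and basis set. The step now has a 24.4 kcal/mol barrier at M06-2X/6-311+G(d,p)//B3LYP-D3(BJ)/def2-SVP in the gas phase, in electronic energy, above the separated molecules. Paired with it is a reaction energy of -5.1 kcal/mol at M06-2X/6-311+G(d,p)//B3LYP-D3(BJ)/def2-SVP in the gas phase, in electronic energy, between the separate, relaxed molecules of the two sides. With B3LYP-D3(BJ)/def2-SVP as the reference, M06-2X/6-311+G(d,p)//B3LYP-D3(BJ)/def2-SVP moves the barrier, counted from the separated molecules, by no more than 0.7 kcal/mol, in electronic energy in the gas phase: the two values count as about the same.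

One level remains, again with its own functional and basis set. It gives a 25.7 kcal/mol barrier at ωB97M-V/def2-TZVP//B3LYP-D3(BJ)/def2-SVP in the gas phase, in electronic energy, above the separated molecules. With that barrier goes a reaction energy of -5.8 kcal/mol at ωB97M-V/def2-TZVP//B3LYP-D3(BJ)/def2-SVP in the gas phase, in electronic energy, between the separate, relaxed molecules of the two sides. With B3LYP-D3(BJ)/def2-SVP as the reference, ωB97M-V/def2-TZVP//B3LYP-D3(BJ)/def2-SVP gives a barrier, counted from the separated molecules, that is 2.0 kcal/mol higher, in electronic energy in the gas phase.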